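`CC[CH2:9]/[CH:7]=[CH:6]\[CH:11]=[CH:3]/[C:2](C(=O)OC)=[CH2:1]`

Groups at the reacting atoms, straight off the drawing: an ethyl group sits on C9 and a methyl ester group on C2. The reaction as drawn: `CC[CH2:9]/[CH:7]=[CH:6]\[CH:11]=[CH:3]/[C:2](C(=O)OC)=[CH2:1]>>CC/[CH:9]=[CH:7]/[CH:6]=[CH:11]\[CH:3]=[C:2](\C(=O)OC)[CH3:1]`. The step drawn here, read from left to right, is a [1,7]-sigmatropic hydrogen shift.

The reactant is an open chain with no ring anywhere. It holds three double bonds separated by single bonds: C2-C1 at one end, C11-C3 in the middle, C7-C6 at the other end. C9 is the saturated carbon joined to C7, and it bears the ethyl group, H9 and one further hydrogen. C7, C6, C11 and C3 carry one hydrogen each. C2 carries no hydrogen: its partners are C3, C1 and the carbonyl carbon of the ester group. C1 is a terminal methylene with two hydrogens. The reacting atoms are seven carbons in a line, C9, C7, C6, C11, C3, C2 and C1, plus H9, which starts on one end of that line and finishes on the other.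

Bond by bond: H9-C9 breaks and H9-C1 forms. C2-C1 drops to a single bond, C11-C3 drops to a single bond, and C7-C6 drops to a single bond. C9-C7 rises to a double bond, C6-C11 rises to a double bond, and C3-C2 rises to a double bond. The bonds inside the ester group and the ethyl group are the same on both sides of the arrow.

New in the product: C1 is a methyl group on C2, C2 has its double bond to C3, and C9 bears the ethyl group, one hydrogen and a double bond to C7.

Geometries from B3LYP-D3(BJ)/def2-SVP; on them electronic energies in the gas phase, barriers from the reactant at its lowest located minimum. This step's barrier is 14.0 kcal/mol at B3LYP-D3(BJ)/def2-SVP and 21.6 kcal/mol at ωB97M-V/def2-TZVP: it moves by +7.6 kcal/mol. In its class, 151 steps computed alike, the same change comes to +6.5 kcal/mol in the median and to between +5.7 kcal/mol and +7.3 kcal/mol in eight of ten: this step lies over the upper end of that span. Add the class's median to a barrier at B3LYP-D3(BJ)/def2-SVP: in eight of ten or more of these steps the sum lay within 0.8 kcal/mol of the barrier at ωB97M-V/def2-TZVP; on a next step of the class allow for as much. For this step the sum did not come within the allowance: 20.5 kcal/mol, 1.1 kcal/mol from its barrier at ωB97M-V/def2-TZVP.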